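Start with what sits around the reacting atoms in `C[C:4]([CH3:3])=[CH:1][CH-:2][N+:10]#[C:8]c1c(F)c(F)c(F)c(F)c1F>>C[C:4](=[CH2:3])/[CH:1]=[CH:2]\[N:10]=[CH:8]\c1c(F)c(F)c(F)c(F)c1F`. As drawn, from left to right, this step is a [1,6] shift of hydrogen from a methyl group, cis to the dipole on the far carbon of the vinyl group, to the nitrile carbon of a C-vinyl nitrile ylide, giving a 2-azatriene. C4 carries two methyl groups and is doubly bonded to C1. One of those methyl groups is C3, and H3 is one of its three hydrogens. C1 and C2 each carry one hydrogen. C2 bears the formal negative charge and is singly bonded to N10, which bears the formal positive charge, and the molecule as a whole is neutral. N10 is triply bonded to C8, and C8 carries a pentafluorophenyl group, with fluorine on all five open positions of the aryl ring. C8 has an open position for a hydrogen in the reactant, and that is where H3 ends up. In the drawing one bond breaks and one forms: the H3-C3 bond breaks and the new H3-C8 bond forms. H3 passes from C3 to C8, and the atoms lying between them are C4, C1, C2 and N10. C3 is left with two hydrogens, a methylene end, and C3-C4 rises to a double bond. C4-C1 drops to a single bond. C1-C2 rises to a double bond, with C4 and N10 drawn cis on it. The product carries no formal charges. N10 and C8 are joined by a double bond in place of the triple one, and C8 holds the former H3 and the pentafluorophenyl group, that group drawn trans to C2. Every barrier here is an electronic energy at B3LYP-D3(BJ)/def2-SVP; as its zero a barrier has the reactant at its lowest located minimum; a solvent model enters by single points alone, on the geometries optimised in the gas phase. This step has a barrier of 14.3 kcal/mol in a conductor-like polarizable continuum model of acetonitrile and one of 14.8 kcal/mol in the SMD (solvation model based on density) continuum model of acetonitrile: the change of model shifts the barrier by +0.5 kcal/mol. Across the 166 steps counted in this class, this change of model moves the barrier by +0.6 kcal/mol in the median; +0.5 kcal/mol to +0.8 kcal/mol covers eight of ten steps; this step, itself counted, lies at the lower edge of that span. When a further step of the class is taken up, its barrier in the conductor-like model of acetonitrile plus 0.6 kcal/mol stands for the one in the SMD model of acetonitrile, the margin being 0.2 kcal/mol, the span's greatest distance from the median; that margin is on the change of model alone. On the present step 14.3 kcal/mol plus 0.6 kcal/mol comes out at 14.9 kcal/mol; the calculation in the SMD model of acetonitrile gives 14.8 kcal/mol, so that 0.1 kcal/mol lies between the two, inside the margin; without the 0.6 kcal/mol of the rule the gap is 0.5 kcal/mol.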